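`O=[C:5]1[CH2:1][C@@:9](c2ccc(F)cc2)(C(F)(F)F)[O:6]1>>O=[C:5]=[CH2:1].Fc1ccc([C:9](C(F)(F)F)=[O:6])cc1`

`O=C(C(F)(F)F)[C@:9]1(C(F)(F)F)[CH2:1][C:5](=O)[O:6]1>>O=[C:5]=[CH2:1].O=C(C(F)(F)F)[C:9](C(F)(F)F)=[O:6]`

Each of the two reactions drawn here, read from left to right, is a [2+2] cycloreversion of a beta-lactone to a ketene and a carbonyl compound.

What stays the same in both reactions is the ring. Each starting molecule is a beta-lactone, a four-membered ring of three carbons and one oxygen. Going round it, C5 is the lactone carbonyl carbon, bonded to C1, a plain methylene. C1 is bonded to C9, the quaternary ring carbon, and C9 is bonded to the ring oxygen O6, which closes the ring onto C5. C9 carries a trifluoromethyl group in both members.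

The same two bonds break in both reactions: C1-C9 and O6-C5. No bond forms between atoms that were apart at the start. C1-C5 rises to a double bond, and C9-O6 rises to a double bond. The ring comes apart into two molecules. One is ketene in both reactions, with C1 as its methylene end and C5 still carrying its carbonyl oxygen.

The one group that is changed is the second substituent on C9, an atom that loses a bond. In the 4-fluorophenyl member it is a benzene ring, attached through one carbon, with fluorine on the ring carbon opposite. In the trifluoroacetyl member it is a ketone carbonyl, attached through its carbon, with a further trifluoromethyl group on its other side.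

The other product of the 4-fluorophenyl member is a ketone, with C9 as its carbonyl carbon between the trifluoromethyl group and the fluorinated ring. The trifluoroacetyl member gives a diketone: two carbonyl groups bonded directly to each other, each carrying a trifluoromethyl group.

All barriers here are electronic energies in the gas phase; one set of geometries, from B3LYP-D3(BJ)/def2-SVP, serves both levels; a gap is called only where it is larger than 1.0 kcal/mol; a barrier means, for both members, the height above the reactant at its lowest located minimum.

At M06-2X/def2-TZVP the barrier is 57.8 kcal/mol for the 4-fluorophenyl member and 52.8 kcal/mol for the trifluoroacetyl member; the gap is 5.0 kcal/mol, and the lower barrier is the trifluoroacetyl member's.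

The 4-fluorophenyl member's barrier stands at 58.9 kcal/mol and the trifluoroacetyl member's at 53.2 kcal/mol at ωB97M-V/def2-TZVP: the trifluoroacetyl member has the lower one, by 5.7 kcal/mol.

From M06-2X/def2-TZVP to ωB97M-V/def2-TZVP the 4-fluorophenyl member's barrier moves by +1.1 kcal/mol and the trifluoroacetyl member's by +0.4 kcal/mol: the gap (the trifluoroacetyl member's barrier less the 4-fluorophenyl member's) goes from -5.0 kcal/mol to -5.7 kcal/mol and so moves by 0.7 kcal/mol.

With 170 pairs of 138 reactions of this class counted, the median size of a barrier's move is 0.6 kcal/mol, that of a gap's move 0.5 kcal/mol; 0.9 kcal/mol or less holds for eight of ten gaps; 134 of the pairs have a gap that is called at M06-2X/def2-TZVP: at ωB97M-V/def2-TZVP the order is kept in 115 of these, turned round in none and too close to call in 19; the count holds this pair too.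

Should a further pair of this class come up, the gap at ωB97M-V/def2-TZVP is usually found within 0.9 kcal/mol of the gap at M06-2X/def2-TZVP; a barrier by itself moves by 0.6 kcal/mol in the median, more than a gap (0.5 kcal/mol) but less than twice as far; none of these numbers says how accurate either level is.

This pair's own move of the gap, 0.7 kcal/mol, lies within the 0.9 kcal/mol of eight in ten; and the order stands: the lower barrier is the trifluoroacetyl member's at M06-2X/def2-TZVP and at ωB97M-V/def2-TZVP.

How often such an estimate holds was counted on some computed cases of the class; for further cases it may hold less often.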